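The groups next to the metal are read first, from the step itself: `[RhH2+:1]<-1<-2(<-[P:2](C)(C)CC[P:4]2(C)C)(<-[OH:6]C)<-[CH2:3]=[CH:8]1c1c2c(nc[n:7]1)ncn2Cc1ccccc1>>[RhH+:1]<-1(<-[P:4](C)(CC[P:2]1(C)C)C)(<-[OH:6]C)[C@H:8]([CH3:3])c1c2c(nc[n:7]1)ncn2Cc1ccccc1`. At the start Rh1 carries bis(dimethylphosphino)ethane and methanol. Beside them Rh1 holds two hydrogens, H1 among them, and the alkene C3-C8 side-on. C8 bears a purine ring with a benzyl group on one ring nitrogen, while C3 is the terminal carbon. H6 sits on the oxygen of the methanol, and N7 is the ring nitrogen next to the carbon that carries the alkene. What happens here is an insertion of an alkene into one rhodium-hydrogen bond of a cationic dihydride. The whole bears a single positive charge in all, and the counterion was left out. The source of energies and geometries is OrbMol v2, which is a neural network potential.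

The forecaster had a note on the starting form, the drawing and the kind of step, and no number. It took the metal for a cationic trivalent centre with a strongly donating chelate and a weakly bound methanol, and it therefore read the hydrides as hydridic and the alkene as polarised by the electron-poor purine ring. It reasoned that H1 went to C3 as the metal kept C8, giving a branched, benzylic-type alkyl whose metal-carbon bond the ring stabilised, although the hydride then attacked the carbon remote from the acceptor ring, a course it saw as sterically easy but wrongly took to be less ideal electronically, when the ring in fact makes that remote carbon the electrophilic one. With the alkene already in line with the metal-hydrogen bond, it saw only a small four-centre shift and looked for a low barrier. It weighed the new carbon-hydrogen and metal-carbon bonds against the lost pi bond, the lost side-on hold and an open site, which an agostic contact from the new methyl group or N7 leaning in could partly repair, and it settled on moderate exothermicity. At the saddle point it pictured H1 bridging but still near the metal, in a fairly early, metal-held geometry.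

The calculation comes next. OrbMol v2 imitates ωB97M-V/def2-TZVPD; a small network taught at this level on similar steps corrected the electronic energies. Zero-point energy is left out of the electronic energies, and a hydrogen moves in this step. Barriers count from the starting minimum, as gas-phase electronic energy. The step passes over a barrier of 4.0 kcal/mol. A single initial conformer lies behind the barrier. The guess of 6.0 kcal/mol for the barrier turned out 2.0 kcal/mol too high. The alkene starts lined up with the bond from Rh1 to H1, so no turn is in the barrier. Counted from the start, the final form is 3.1 kcal/mol lower, leaving a return barrier of 7.1 kcal/mol. On the end minus the start the forecaster offered -7.0 kcal/mol, which is 3.9 kcal/mol too low.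

The geometry follows the moving hydrogen. C3-H1 forms, and Rh1-H1 and Rh1-C3 pass into an agostic contact. C3-H1 is 1.17 Å after the step. The saddle-point length of C3-H1 is left out, as the method fixes it less well. At the saddle point Rh1-H1 stands at 1.64 Å; it is 1.58 Å before the step and 1.91 Å after the step. For Rh1-H1 in the transition state the forecast was 1.70 Å, 0.06 Å too long. Before the step Rh1-C3 is 2.23 Å, at the saddle point 2.23 Å, after the step 2.36 Å. The drawing leaves it out, but at the end H1 and C3 are still held by Rh1, an agostic contact. The angle Rh1-H1-C3 runs from 69° through about 90° at the saddle to 97°. Before the step C8-C3 is 1.38 Å, at the transition state 1.43 Å, after the step 1.50 Å. Rh1-C8 moves from 2.16 Å at the saddle to 2.08 Å after the step. The chelate answers at both phosphorus atoms. At the transition state Rh1-P4 reads 2.30 Å; it is 2.35 Å before the step and 2.21 Å after the step. Rh1-P2 goes from 2.26 Å through 2.30 Å at the saddle point to 2.35 Å. The contact H6···N7 is 1.6 Å at the saddle, against 1.7 Å before the step and 1.6 Å after the step. Forms with the ligands rearranged were not computed. The remaining steps of the cycle were not calculated.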